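`C[O:3][C:6]CC1OCCO1.CC[SiH3:1]`

The bonds to be made and broken here are C6-Si1, C6-H1 and Si1-H1, with C6 and Si1 labelled in this drawing: `C[O:3][C:6]CC1OCCO1.CC[SiH3:1]>>CC[SiH2:1][C@@H:6](CC1OCCO1)[O:3]C`. The step drawn here, read from left to right, is an insertion of a singlet carbene into the Si-H bond of a hydrosilane.

Two molecules stand on the left. The carbene `C[O:3][C:6]CC1OCCO1` has its reacting carbon at C6, which carries no hydrogen and has two bonds as drawn. O3, the oxygen of a methoxy group, sits on C6. A methylene link joins C6 to a five-membered dioxolane ring with two oxygens in it. The partner `CC[SiH3:1]` is ethylsilane: Si1 carries an ethyl group and three hydrogens, and H1 is one of those three.

One molecule stands on the right, `CC[SiH2:1][C@@H:6](CC1OCCO1)[O:3]C`. C6-Si1 is a new bond, which puts the silicon directly on the carbene carbon. C6-H1 is a new bond as well, and it goes to that same carbon. Si1-H1 is lost. Si1 has given up one hydrogen and taken a carbon in its place, so it still has four bonds. C6 now has four bonds to four different groups, so it is a stereocentre, and the drawing shows one of its two mirror forms.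

Geometries, harmonic frequencies and energies are all computed at B3LYP-D3(BJ)/def2-SVP in the gas phase; for both reaction energies the reactant side's energy is taken off the product side's: a difference between the separate, relaxed molecules of the two sides; in this class two molecules become one; each species counts as an ideal gas at 1 atm, 298.15 K; what is called the entropy term is minus the temperature times the change of entropy: plus where entropy is lost, minus where it is gained. The correction of this step is +17.8 kcal/mol: its reaction energy is -76.1 kcal/mol in electronic energy and -58.3 kcal/mol in free energy. +13.3 kcal/mol is the entropy term by itself: two freely moving molecules have become one, which trades translation and rotation for vibration; what is left of the correction, +4.5 kcal/mol, is zero-point energy and thermal enthalpy. Whatever the class, over 30,148 computed steps in which two molecules become one, the largest with 28 non-hydrogen atoms, the corrections have +18.1 kcal/mol as their median, and four in five of them lie from +16.0 kcal/mol to +19.8 kcal/mol; for a similar step of a class not counted here the rule by the count of molecules says: add 18.1 kcal/mol to its electronic reaction energy; margin 2.1 kcal/mol. The margin is too narrow for some kinds of joining, though, whose correction is only about 15 kcal/mol. Within the class, over 41 counted steps, the correction has its median at +16.6 kcal/mol; +15.4 kcal/mol to +18.3 kcal/mol holds four of five; the step told here stands inside that range. The class's rule gives a further step's reaction energy in free energy as its electronic reaction energy plus 16.6 kcal/mol, and its margin is 1.7 kcal/mol, which is that range's greatest distance from the median and holds at least four in five of the counted corrections; the two margins come from how far the corrections scatter; the error of the level itself is in neither. This step by the count of molecules: -58.0 kcal/mol, against -58.3 kcal/mol from the calculation, a gap of 0.3 kcal/mol, inside the count's margin of 2.1 kcal/mol. With the class's median instead, -76.1 kcal/mol plus 16.6 kcal/mol makes -59.5 kcal/mol, 1.2 kcal/mol away from the computed -58.3 kcal/mol, inside the class's margin of 1.7 kcal/mol; of the two the rule by the count of molecules lands nearer.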